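`[F:5][C:1][F:6].C[C:3]#[CH:8]`

Two bonds have to be made in this case, C1-C8 and C1-C3, and as drawn none has to be broken. C1 is the carbon of `[F:5][C:1][F:6]`, which carries the fluorine atoms F5 and F6 and nothing else. C3 and C8 are the two carbons of the triple bond in `[CH:8]#[C:3]C`: C3 bears the methyl group, C8 a hydrogen. Once C1 is joined to both of them, a three-membered carbon ring stands in the product `C[C:3]1=[CH:8][C:1]1([F:5])[F:6]`, and what was drawn as a triple bond between C8 and C3 is drawn there as a double bond. With labels on the reacting atoms the step is written `[F:5][C:1][F:6].C[C:3]#[CH:8]>>C[C:3]1=[CH:8][C@:1]1([F:5])[F:6]`.

The saddle point, and the minima on both sides of it, were optimised at one level only; every other level discussed below enters as a single point on those geometries. What this case can show is therefore limited to four levels and one saddle point. Two questions are open. How high is the barrier at each of these levels? And how far does each of the other three stand from the level of the geometries? As to conventions, the level is B3LYP-D3(BJ)/def2-SVP in the gas phase and the energies are given in electronic energy, unless something else is named; a barrier is counted from the separated molecules.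

The barriers come first, taken in the order of the levels' names. In the calculation, on the geometries optimised at B3LYP-D3(BJ)/def2-SVP, the saddle point's and those of the minima on both sides, the barrier in electronic energy above the separated molecules in the gas phase comes to 6.3 kcal/mol at B3LYP-D3(BJ)/def2-SVP, 9.2 kcal/mol at B3LYP/def2-SVP, 10.3 kcal/mol at M06-2X/6-311+G(d,p) and 6.3 kcal/mol at PBE0-D3(BJ)/def2-TZVP.

The reaction energies form a separate matter. At the level of the geometries the step has a reaction energy in electronic energy between the separate, relaxed molecules of the two sides at B3LYP-D3(BJ)/def2-SVP in the gas phase that comes to -55.9 kcal/mol. The second level in the series yields a reaction energy in electronic energy between the separate, relaxed molecules of the two sides at B3LYP/def2-SVP//B3LYP-D3(BJ)/def2-SVP in the gas phase that comes to -53.4 kcal/mol. The third yields a reaction energy in electronic energy between the separate, relaxed molecules of the two sides at M06-2X/6-311+G(d,p)//B3LYP-D3(BJ)/def2-SVP in the gas phase that comes to -54.6 kcal/mol. For the fourth the computed value is a reaction energy in electronic energy between the separate, relaxed molecules of the two sides at PBE0-D3(BJ)/def2-TZVP//B3LYP-D3(BJ)/def2-SVP in the gas phase that comes to -59.6 kcal/mol.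

There remain the shifts of the barrier against the level of the geometries, in the same order. Set against B3LYP-D3(BJ)/def2-SVP, B3LYP/def2-SVP//B3LYP-D3(BJ)/def2-SVP raises the barrier, counted from the separated molecules, by 2.9 kcal/mol, both in electronic energy in the gas phase. Set against B3LYP-D3(BJ)/def2-SVP, M06-2X/6-311+G(d,p)//B3LYP-D3(BJ)/def2-SVP raises the barrier, counted from the separated molecules, by 4.0 kcal/mol, both in electronic energy in the gas phase. Set against B3LYP-D3(BJ)/def2-SVP, PBE0-D3(BJ)/def2-TZVP//B3LYP-D3(BJ)/def2-SVP moves the barrier, counted from the separated molecules, by 0.0 kcal/mol, which counts as about the same, both in electronic energy in the gas phase.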